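Let us start at the board with the ring of six reacting atoms at the saddle point of `C[C:8]([CH:5]=[CH2:2])=[CH2:6].O=C1C=CC(=O)[CH:4]=[C:3]1Br>>C[C:8]1=[CH:5][CH2:2][C@:3]2(Br)C(=O)C=CC(=O)[C@@H:4]2[CH2:6]1`. As drawn, from left to right, this step is a Diels-Alder reaction.

We walk around that ring: C2, C5, C8, C6, C4, C3, and back to C2. On the left stands the diene `[CH2:2]=[CH:5][C:8](=[CH2:6])C`. Its two methylene ends are C2 and C6, its inner carbons are C5 and C8, and C8 also carries the methyl group. Beside it stands the dienophile `O=C1C=CC(=O)[C:3](Br)=[CH:4]1`, a six-membered ring with two carbonyl groups. In that ring, C3 carries the bromine and C4 carries a hydrogen, and the two are joined by a double bond.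

Now we compare the drawings. Two bonds form: C2-C3 and C6-C4. C3-C4 drops to a single bond, and so do C2-C5 and C8-C6. C5-C8 rises to a double bond. The transition state is endo.

We have the saddle point and the minima on both sides as optimised at B3LYP-D3(BJ)/def2-SVP, and each other level is a single point on those geometries. How high is the barrier at the geometry's own level? What does each of the other levels give for this saddle point, and by how much does each number differ from the first?

Before any energy, we fix our terms: barriers are counted from the separated molecules; unless something else is named they are given in electronic energy, in the gas phase, at B3LYP-D3(BJ)/def2-SVP. For the saddle point we are drawing, the calculation gives a barrier above the separated molecules, in electronic energy at B3LYP-D3(BJ)/def2-SVP in the gas phase that comes to 6.0 kcal/mol. The first single point brings a barrier above the separated molecules, in electronic energy at B3LYP/6-31G(d)//B3LYP-D3(BJ)/def2-SVP in the gas phase that comes to 19.2 kcal/mol. The second yields a barrier above the separated molecules, in electronic energy at M06-2X/def2-TZVP//B3LYP-D3(BJ)/def2-SVP in the gas phase that comes to 12.6 kcal/mol. The third comes out with a barrier above the separated molecules, in electronic energy at ωB97M-V/def2-TZVP//B3LYP-D3(BJ)/def2-SVP in the gas phase that comes to 12.9 kcal/mol.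

Now we move to the far end of the path, the bicyclic product `CC1=CC[C@]2(Br)C(=O)C=CC(=O)[C@@H]2C1`. What do the same four levels give there? We begin with a -45.9 kcal/mol reaction energy between the separate, relaxed molecules of the two sides, in electronic energy at B3LYP-D3(BJ)/def2-SVP in the gas phase. The list continues with a -34.0 kcal/mol reaction energy between the separate, relaxed molecules of the two sides, in electronic energy at B3LYP/6-31G(d)//B3LYP-D3(BJ)/def2-SVP in the gas phase. Next we write down a -44.2 kcal/mol reaction energy between the separate, relaxed molecules of the two sides, in electronic energy at M06-2X/def2-TZVP//B3LYP-D3(BJ)/def2-SVP in the gas phase. The board then takes a -47.4 kcal/mol reaction energy between the separate, relaxed molecules of the two sides, in electronic energy at ωB97M-V/def2-TZVP//B3LYP-D3(BJ)/def2-SVP in the gas phase.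

Back to the barrier, and to the distance of each level from the geometry's own, taken in the same order as before. We start with the first single point: in electronic energy in the gas phase, the change from B3LYP-D3(BJ)/def2-SVP to B3LYP/6-31G(d)//B3LYP-D3(BJ)/def2-SVP raises the barrier, counted from the separated molecules, by 13.2 kcal/mol. For the second, in electronic energy in the gas phase, the change from B3LYP-D3(BJ)/def2-SVP to M06-2X/def2-TZVP//B3LYP-D3(BJ)/def2-SVP raises the barrier, counted from the separated molecules, by 6.6 kcal/mol. And for the third, in electronic energy in the gas phase, the change from B3LYP-D3(BJ)/def2-SVP to ωB97M-V/def2-TZVP//B3LYP-D3(BJ)/def2-SVP raises the barrier, counted from the separated molecules, by 6.9 kcal/mol.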